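`C/[N:2]=[CH:6]/[CH:4]=[N+:8]=[N-:9]>>C[n:2]1[cH:6][cH:4][n:8][n:9]1`

`CC(C)(C)O[C:4](/[CH:6]=[N:2]/C)=[N+:8]=[N-:9]>>CC(C)(C)O[c:4]1[cH:6][n:2](C)[n:9][n:8]1`

Read from left to right, both reactions drawn here are of one class: each is a ring closure of an alpha-diazoimine to a 1,2,3-triazole.

The single change: C4 carries a hydrogen in the hydrogen member and a tert-butoxy group, bound through its oxygen, in the tert-butoxy member. Everything else in the two open chains is the same. A methyl group sits on the imine nitrogen N2, N2-C6 is the imine double bond, C6 carries one hydrogen and is joined to C4, and C4 bears the diazo unit, with N8 formally positive and N9, the terminal nitrogen, formally negative. In both reactions the chain closes through one new bond, N2-N9, from the imine nitrogen to the terminal diazo nitrogen, and no bond breaks. C6-C4, single in the chain, gains double-bond character, while N2-C6, C4-N8 and N8-N9 turn from double bonds of the chain into bonds of the ring. C4 is not an end of the new bond and neither gains nor loses a bond: it stands next to C6 and N8, and each of those stands next to one end of N2-N9. The products are neutral triazoles, five-membered rings of N2, C6, C4, N8 and N9, with the methyl group on N2 and the varied group still on C4.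

Either member's barrier starts from the reactant at its lowest located minimum; every barrier below is an electronic energy in the gas phase; the energies at both levels rest on the geometries optimised at B3LYP-D3(BJ)/def2-SVP; at 1.0 kcal/mol or less a gap counts as too close to call.

At B3LYP-D3(BJ)/def2-SVP the barrier is 7.9 kcal/mol for the hydrogen member and 6.1 kcal/mol for the tert-butoxy member: the tert-butoxy member has the lower one, by 1.8 kcal/mol.

At B3LYP-D3(BJ)/def2-TZVP, the hydrogen member has a barrier of 9.1 kcal/mol and the tert-butoxy member one of 7.4 kcal/mol: the two lie 1.7 kcal/mol apart, and the tert-butoxy member has the lower barrier.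

From B3LYP-D3(BJ)/def2-SVP to B3LYP-D3(BJ)/def2-TZVP the hydrogen member's barrier moves by +1.2 kcal/mol and the tert-butoxy member's by +1.3 kcal/mol; the gap between the two, counted as the tert-butoxy member's barrier less the hydrogen member's, changes from -1.8 kcal/mol to -1.7 kcal/mol, by 0.1 kcal/mol.

Across 31 counted pairs of 31 reactions in this class, by size, the median move is 1.2 kcal/mol for a barrier and 0.2 kcal/mol for a gap, and eight gaps of ten move by 0.7 kcal/mol or less; 18 of the pairs have a gap that is called at B3LYP-D3(BJ)/def2-SVP: at B3LYP-D3(BJ)/def2-TZVP the order is kept in 15 of these, turned round in none and too close to call in 3; this pair is one of those counted.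

Where a further pair of the class comes in, take the gap at B3LYP-D3(BJ)/def2-SVP as the estimate of the gap at B3LYP-D3(BJ)/def2-TZVP, usually to within 0.7 kcal/mol; against a gap's 0.2 kcal/mol, a barrier's own median move is 1.2 kcal/mol: twice as much or more; the 0.7 kcal/mol comes from the spread of the gaps' moves and holds nothing of the error of either level.

This pair's gap moves by 0.1 kcal/mol, within the 0.7 kcal/mol that eight of ten keep; and the order stands: the lower barrier is the tert-butoxy member's at B3LYP-D3(BJ)/def2-SVP and at B3LYP-D3(BJ)/def2-TZVP.

How often such an estimate holds was counted on some computed cases of the class; for further cases it may hold less often.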